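`CC(C)Oc1cccc(-[c:3]2[n:9][s:4][c:2](=O)[o:5]2)c1`

The bonds to watch, made and broken, are C3-O5, S4-C2, C3-N9 and C2-O5, and here is the reaction that holds them: `CC(C)Oc1cccc(-[c:3]2[n:9][s:4][c:2](=O)[o:5]2)c1>>CC(C)Oc1cccc([C:3]#[N+:9][S-:4])c1.O=[C:2]=[O:5]`. What do you see on the left? You see a six-membered aryl ring with an isopropoxy group and, meta to that group, a five-membered ring. Walk round this five-membered ring with me: C3, N9, S4, C2, O5, and back to C3. C3 carries the aryl ring, and C2 carries a carbonyl oxygen. What stands on the right? Two molecules stand there, `CC(C)Oc1cccc([C:3]#[N+:9][S-:4])c1` and `O=[C:2]=[O:5]`. So how do you get from one side to the other? You open the ring in two places: C3-O5 breaks and S4-C2 breaks. Now follow each atom. C2 goes off with O5 and its carbonyl oxygen, and that piece is carbon dioxide. C2-O5 rises to a double bond. What stays on the aryl ring? A chain of three atoms stays there, C3, N9 and S4. C3 is now bonded to the aryl ring and to N9, and C3-N9 is drawn as a triple bond. S4 ends up bonded to N9 alone. As drawn, N9 bears a formal plus charge and S4 a formal minus charge. Does any bond form between atoms that were apart? No, two bonds break and none forms, and every bond that survives was already present in the ring. What about the rest of the molecule? The isopropoxy group and the aryl ring come through unchanged, so you can leave them aside. The calculation treats all of this as a single step, with one transition state between the reactant and the two products.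

Each number in a solvent rests on single points at the gas-phase geometries, in electronic energy at B3LYP-D3(BJ)/def2-SVP, and is set against the gas phase; the barrier is counted from the minimum at the reactant end of the path; up to 0.5 kcal/mol counts as about the same. In the calculation the ring opening has a barrier of 32.8 kcal/mol in the gas phase. The conductor-like model lowers the barrier by 0.9 kcal/mol in acetonitrile and lowers it by 0.4 kcal/mol in toluene: the second counts as about the same as in the gas phase. SMD lowers the barrier by 1.2 kcal/mol in acetonitrile and lowers it by 0.8 kcal/mol in toluene. For each solvent the two continuum models, the conductor-like one and SMD, give barriers within 0.5 kcal/mol of each other. The charges are IAO charges. The labelled atoms are C3, N9, S4, C2 and O5, the atoms of the heterocycle as drawn: at them C3-O5 and S4-C2 break, C2-O5 rises to a double bond, and C3-N9 is a triple bond in the product. Signs aside, the labelled atoms bear 0.18 e less charge at the transition state than at the reactant end of the path. Of every 100 steps computed alike whose labelled atoms bear over 0.10 e less charge, signs aside, at the transition state, acetonitrile in the conductor-like model lowers the barrier in 31, leaves it about the same in 35 and raises it in 34: this step is one of the 31 with the lower barrier; in SMD acetonitrile lowers this step's barrier. This step's gas-phase barrier is better taken from ωB97M-V/def2-TZVP, which on the same geometries gives 40.1 kcal/mol.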